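The question is this: in `CN1[CH2:3][C:9](c2ccccc2Cl)=[C:1](C)[CH2:4]1>>Cn1[cH:3][c:9](-c2ccccc2Cl)[c:1](C)[cH:4]1.[H][H]`, which bonds change between the named atoms, and what does the barrier of this step say for a further reaction of its class? As drawn, from left to right, this step is a loss of dihydrogen from a five-membered ring (a 1,4-elimination across the ring). H3-H4 has to be made, and H3-C3 and C4-H4 have to be broken: one new bond and two lost bonds to hydrogen. The reactant is a five-membered ring of one nitrogen and four carbons, drawn with one ring double bond, the one between C9 and C1. The ring nitrogen carries a methyl group and is joined to C3 and C4, so these two reacting carbons stand on either side of it. C3 and C4 are methylene carbons with two hydrogens each: H3 is one of the pair on C3, and H4 is one of the pair on C4. C3 is bonded to C9, and C4 is bonded to C1. C9 carries a phenyl ring with a chlorine on the carbon next to the point of attachment, and C1 carries a methyl group, so neither of these two carbons bears a hydrogen. H3 and H4 leave C3 and C4 and form one molecule of dihydrogen, the other product. No bond to the nitrogen is made or broken, and no atom bears a formal charge on either side. Three ring bonds change their order: C9-C1 drops to a single bond, C3-C9 rises to a double bond, and C1-C4 rises to a double bond. New in the product is a pyrrole ring, in which C3 and C4 each keep one hydrogen. B3LYP-D3(BJ)/def2-SVP, gas phase, for energies, geometries and harmonic frequencies alike; in this class one molecule passes through the saddle point, and both barriers count from the reactant at its lowest located minimum. Added here is the change in zero-point energy, the energy that a molecule's vibrations keep even at absolute zero. This reaction's barrier: 45.8 kcal/mol in electronic energy, 41.3 kcal/mol with zero-point energy; the correction is -4.5 kcal/mol. 159 reactions of the class are counted: their median correction is -4.6 kcal/mol, and four of five run from -5.1 kcal/mol to -4.5 kcal/mol. Among these reactions a correction of -4.6 kcal/mol brought the electronic barrier to the one with zero-point energy, within a margin of 0.5 kcal/mol, in at least four cases in five. Here: 41.2 kcal/mol with the median correction, 41.3 kcal/mol by the calculation: 0.1 kcal/mol apart, inside the margin.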